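The bonds that change can be read straight off the drawing: `C[C:4]12O[CH:7]1[C:2](C)(CO)[O:8]2>>C[C:4](O/[CH:7]=[C:2](/C)CO)=[O:8]`. The starting material is a fused bicycle in which an epoxide and an oxetane share one carbon-carbon bond; it also carries two methyl groups and a hydroxymethyl group. The product is an open-chain enol acetate. Two bonds break, C4-C7 and C2-O8, and no new bond forms.

The IAO charges on the labelled atoms, at B3LYP-D3(BJ)/def2-SVP, in e, each at the reactant end of the path, at the transition state and at the product end: C7 -0.01, -0.07, 0.02; C2 0.22, 0.25, -0.01; O8 -0.43, -0.59, -0.43; C4 0.41, 0.49, 0.52. O8 is the oxetane oxygen of the starting material and the carbonyl oxygen of the acetate group in the product, and O8 is more negative at the transition state than at either end of the path: by 0.16 e than at the reactant end, by 0.16 e than at the product end.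

Bond by bond, the Wiberg order (IAO basis, at B3LYP-D3(BJ)/def2-SVP) at the reactant end of the path, the transition state, the product end: C4-C7 0.95, 0.64, 0.00; C2-O8 0.89, 0.30, 0.01; C2-C7 0.94, 1.14, 1.84; C4-O8 0.96, 1.30, 1.82. C2 is the ring carbon that bears a methyl and the hydroxymethyl group, C4 the carbon held by both ring oxygens, and C7 the epoxide carbon with one hydrogen; at the transition state C2-O8, which breaks, has gone through 67% of its change in bond order, the most among the bonds that form or break, and C4-C7, which breaks, through 33%, the least. A synchronicity of 1 would mean that the bonds that form or break (C4-C7 and C2-O8) have all gone through the same share of their change in bond order at the transition state; it is 0.65, and the bonds that only change their order are not counted in it. In the mode that belongs to the single imaginary frequency of 941i cm-1 at the transition state, C4-C7 and C2-O8 share the stretching of the two breaking bonds about evenly: 51% and 49%.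

O8 sits between C2 and C4 in the four-membered ring of the drawing. Reactant end of the path, transition state, product end: in that order, the sum of the Wiberg orders of the changing bonds that end at one atom: O8 (C2-O8 and C4-O8): 1.85, 1.60, 1.83, the transition state's the lowest of the three. Of every 100 labelled atoms, in the steps computed for this set as this one was, that have two or more changing bonds and are more negative at the transition state than at either end of the path, the sum of these bonds' orders is lowest at the transition state, by 0.10 or more against both ends, in 95, neither lowest nor highest by that much in 5, and highest in 0; O8 is one of the 95 with the lowest sum at the transition state.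

For the opening of the oxetane ring into the enol acetate chain, the calculation gives a 40.1 kcal/mol barrier in electronic energy above the minimum at the reactant end of the path at ωB97M-V/def2-TZVP//B3LYP-D3(BJ)/def2-SVP in the gas phase.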